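Bonds to sort out in `C/C(c1cccnc1)=[C:7]1/[CH2:9][C:5](=O)[O:3]1>>CC(c1cccnc1)=[C:7]=[CH2:9].O=[C:5]=[O:3]`: C9-C5, O3-C7, C9-C7 and C5-O3. As drawn, from left to right, this step is a loss of carbon dioxide from a 4-alkylidene beta-lactone to an allene.

The reactant is built on a four-membered ring of O3, C5, C9 and C7. C5 is the carbonyl carbon of this ring ester: it bears the exocyclic oxygen and is bonded to O3 and C9. O3 is the ring oxygen, bonded to C5 and C7. C9 is a methylene carbon with two hydrogens, bonded to C5 and C7. C7 is the alkylidene carbon: beyond its ring bonds to O3 and C9, it has a double bond out of the ring to an unlabelled carbon. That unlabelled carbon bears a methyl group and a pyridine ring, attached through a ring carbon one atom removed from the ring nitrogen. None of the bonds in the methyl group or the pyridine ring is among those that change.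

C9-C5 breaks. O3-C7 breaks. These are opposite sides of the ring, so the ring opens into two fragments, one with C5 and O3, the other with C9 and C7. No bond forms between atoms that were unbonded in the reactant. C9-C7 rises to a double bond, and C5-O3 rises to a double bond. What is new in `[CH2:9]=[C:7]=C(C)c1cccnc1` is the allene unit: C7 now bears two double bonds, one to the methylene end C9 and one to the carbon with the methyl group and the pyridine ring. In `O=[C:5]=[O:3]`, C5 now bears two doubly bonded oxygens, one of them O3.

Counted from the reactant at its lowest located minimum: electronic energies, gas phase, geometries from B3LYP-D3(BJ)/def2-SVP throughout. The barrier of this step: 47.7 kcal/mol at B3LYP-D3(BJ)/def2-SVP; 51.2 kcal/mol at ωB97M-V/def2-TZVP; the move, +3.5 kcal/mol. Its class, 39 steps computed alike, has a median of +3.8 kcal/mol for that change, with eight of ten from +3.2 kcal/mol to +4.4 kcal/mol: this step lies inside that span. In eight of ten or more of these steps the class's median, added to the barrier at B3LYP-D3(BJ)/def2-SVP, gave the barrier at ωB97M-V/def2-TZVP to within 0.6 kcal/mol: on a next step of the class computed alike allow for that much. For this step the sum is 51.5 kcal/mol and the barrier at ωB97M-V/def2-TZVP 51.2 kcal/mol: 0.3 kcal/mol apart, within the allowance; taken as it is, the barrier at B3LYP-D3(BJ)/def2-SVP misses that at ωB97M-V/def2-TZVP by 3.5 kcal/mol; this step is one of the 39 steps counted.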